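A forecaster working blind saw the structures, the bonds that change, the level and the medium, and it saw no number of the calculation: no energy, no length, no charge. The step as drawn is `CC[N+:3]([BH-:9](C)C)=[C:7](C)C>>CC[N:3]([B:9](C)C)[CH:7](C)C`. As drawn, from left to right, this step is a hydride shift from boron to carbon in the Lewis adduct of a borane and an imine. The step starts from the Lewis adduct of the borane and the imine, and the B-N bond stays; this calculation treats that adduct alone, in the gas phase.

In the reactant N3 carries the ethyl group, a formal positive charge and a double bond to C7, and C7 bears two methyl groups. B9 carries a formal negative charge, two methyl groups and H9, and it is bonded to N3. In the product the former H9 stands on C7, B9 keeps its two methyl groups and its bond to N3, and neither formal charge remains. H9-C7 forms, B9-H9 breaks, and C7-N3 drops to a single bond.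

From these structures the forecaster pictured H9 migrating from B9 to C7 across N3, through a cyclic arrangement of these atoms. It reasoned that the loss of the separated charges and a boron-nitrogen pi interaction should make the step strongly downhill. The two methyl groups on B9 should make the borate a somewhat better hydride donor, while the two on C7 should slightly blunt the pull of that carbon. The forecaster judged the main cost to be geometric, with both partial bonds stretched at a bent angle. The short separation and the electrostatic pull of the iminium on the hydride should keep that cost in check. The forecaster concluded that the large energy release should give an early transition state. It expected the boron-hydrogen bond to be moderately lengthened there and the hydrogen-carbon bond to be still long. It guessed one figure for the barrier and one length for each of these two bonds.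

The calculation locates a saddle point with a single imaginary frequency of 291i cm-1. What follows is electronic energy at ωB97M-V/def2-TZVP on geometries from B3LYP-D3(BJ)/def2-SVP in the gas phase wherever nothing else is named, with each barrier counted from the minimum at the reactant end of the path. Over this step the calculation gives a barrier of 25.1 kcal/mol in electronic energy above the minimum at the reactant end of the path at ωB97M-V/def2-TZVP//B3LYP-D3(BJ)/def2-SVP in the gas phase. The blind forecast of 14.0 kcal/mol for the barrier in electronic energy above the minimum at the reactant end of the path at ωB97M-V/def2-TZVP//B3LYP-D3(BJ)/def2-SVP in the gas phase lies 11.1 kcal/mol under the calculated value.

Attention turns to the geometry. The boron side opens with B9-H9 measuring 1.22 Å at the reactant end of the path. The optimised saddle point has B9-H9 measuring 1.27 Å at the transition state. The forecast of 1.38 Å for B9-H9 is 0.11 Å longer than the calculated value. On the carbon side the same structure has H9-C7 measuring 1.88 Å. The forecast of 1.42 Å for H9-C7 is 0.46 Å shorter than the calculated value. The path closes with H9-C7 measuring 1.10 Å at the product end of the path. The imaginary mode divides its stretching between the two bonds. H9-C7 makes up 97% of the stretching of the two forming and breaking bonds in the imaginary mode, and B9-H9 makes up 3% of the stretching of the two forming and breaking bonds in the imaginary mode.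

Bond orders are Wiberg bond orders in the IAO basis and charges are IAO charges, at B3LYP-D3(BJ)/def2-SVP. The saddle point carries an H9-C7 bond order of 0.12 at the transition state and a B9-H9 bond order of 0.75. The bonds at N3 show a C7-N3 bond order of 1.39 and a B9-N3 bond order of 0.63. The boron centre passes from -0.03 e on B9 at the reactant end of the path to 0.06 e on B9 at the transition state. The migrating hydrogen passes from -0.06 e on H9 at the reactant end of the path to -0.01 e on H9 at the transition state. The receiving carbon passes from 0.22 e on C7 at the reactant end of the path to 0.30 e on C7 at the transition state.

Along the path the bonds change in one stage. How far have the two bonds come at the saddle point? H9-C7 stands at 12% of its change in bond order at the transition state, and B9-H9 stands at 20% of its change in bond order. On average the two forming and breaking bonds stand at 16% of their change in bond order. The blind forecast that the transition state would be early holds: this is an early transition state.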